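`FC(F)(F)[C:6]([CH:4]=[CH2:2])=[CH2:3].O=C1C=CC(=O)[CH:1]=[C:9]1Cl`

Two bonds have to be made in this step, C2-C1 and C3-C9. One partner is the diene `[CH2:2]=[CH:4][C:6](=[CH2:3])C(F)(F)F`, whose methylene ends are C2 and C3 and which carries the trifluoromethyl group on C6. The other partner is `O=C1C=CC(=O)[C:9](Cl)=[CH:1]1`, a six-membered ring with two carbonyl groups, in which C1 and C9 are neighbours, each joined to a carbonyl carbon; C1 bears a hydrogen and C9 the chlorine. C2-C4, C6-C3 and C1-C9 each drop to a single bond in the same step, and C4-C6 rises to a double bond. In the product, C9 keeps its chlorine and is bonded to C3, while C1 keeps its hydrogen and is bonded to C2.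

As drawn, from left to right, this step is a Diels-Alder reaction.

At the saddle point the reacting atoms form a ring of six atoms, and the shape is exo. That saddle point and the minima on both sides were optimised at B3LYP-D3(BJ)/def2-SVP, the geometry's own level. Every other level taken up here is a single-point energy on those structures. The discussion is confined to this one saddle point and these levels, and it passes judgement on none of them.

What is open is numerical. How high is the barrier at the level of the optimisation? What becomes of that number when the functional changes and the basis set is held, when the basis set changes and the functional is held, and when a further functional is taken at that basis set? And what becomes of the reaction energy?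

Unless something else is named, an energy here is an electronic energy at B3LYP-D3(BJ)/def2-SVP in the gas phase, and a barrier is counted from the separated molecules. The step faces a 10.4 kcal/mol barrier in electronic energy above the separated molecules at B3LYP-D3(BJ)/def2-SVP in the gas phase. The reaction as a whole carries a -47.0 kcal/mol reaction energy in electronic energy between the separate, relaxed molecules of the two sides at B3LYP-D3(BJ)/def2-SVP in the gas phase.

The change of functional comes next, with the basis set held. The single point with that change yields an 8.5 kcal/mol barrier in electronic energy above the separated molecules at PBE0-D3(BJ)/def2-SVP//B3LYP-D3(BJ)/def2-SVP in the gas phase. Going from B3LYP-D3(BJ)/def2-SVP to PBE0-D3(BJ)/def2-SVP//B3LYP-D3(BJ)/def2-SVP, in electronic energy in the gas phase, lowers the barrier, counted from the separated molecules, by 2.0 kcal/mol. For the reaction as a whole, the calculation has a -57.1 kcal/mol reaction energy in electronic energy between the separate, relaxed molecules of the two sides at PBE0-D3(BJ)/def2-SVP//B3LYP-D3(BJ)/def2-SVP in the gas phase.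

Now the functional stays and the basis set changes. This single point yields an 11.9 kcal/mol barrier in electronic energy above the separated molecules at PBE0-D3(BJ)/def2-TZVP//B3LYP-D3(BJ)/def2-SVP in the gas phase. Going from B3LYP-D3(BJ)/def2-SVP to PBE0-D3(BJ)/def2-TZVP//B3LYP-D3(BJ)/def2-SVP, in electronic energy in the gas phase, raises the barrier, counted from the separated molecules, by 1.4 kcal/mol. The reaction as a whole now carries a -48.8 kcal/mol reaction energy in electronic energy between the separate, relaxed molecules of the two sides at PBE0-D3(BJ)/def2-TZVP//B3LYP-D3(BJ)/def2-SVP in the gas phase.

The basis set then stays and the functional changes again. On the same structures the step has a 17.1 kcal/mol barrier in electronic energy above the separated molecules at ωB97M-V/def2-TZVP//B3LYP-D3(BJ)/def2-SVP in the gas phase. Going from B3LYP-D3(BJ)/def2-SVP to ωB97M-V/def2-TZVP//B3LYP-D3(BJ)/def2-SVP, in electronic energy in the gas phase, raises the barrier, counted from the separated molecules, by 6.6 kcal/mol. The reaction as a whole comes out with a -47.9 kcal/mol reaction energy in electronic energy between the separate, relaxed molecules of the two sides at ωB97M-V/def2-TZVP//B3LYP-D3(BJ)/def2-SVP in the gas phase.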